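Study note on one step. What the forecaster could see: the drawn structures, the bonds that change, and what was asked. What it could not see: any number of the calculation. The step, with labels on the reacting atoms: `[C@@H]1(C[C@@H](C(=O)O)N)C([C@](OC)([O-:3])[NH+:6]2CCCC2)=NOC1(C)C.c1c[c:2]([nH:9]cc1)=[O:1]>>O([C@](C1=NOC(C)(C)[C@@H]1C[C@H](N)C(O)=O)([N:6]1CCCC1)[OH:3])C.c1cc[n:9][c:2](c1)[OH:1]`. What happens here is a proton relay through 2-pyridone which converts a zwitterionic tetrahedral adduct into the neutral form.

Reading the left side: the substrate `C1CCC[NH+:6]1[C@@](OC)([O-:3])C1=NOC(C)(C)[C@@H]1C[C@@H](C(O)=O)N` has one carbon carrying a methoxy group, O3 with a formal negative charge, the pyrrolidine nitrogen N6 with a formal positive charge and H6, and a carbon of a five-membered ring that holds one nitrogen and one oxygen. The pyridone `[nH:9]1cccc[c:2]1=[O:1]` carries H9 on N9, and O1 stands on C2, the ring carbon next to N9. In the products `N[C@H](C(O)=O)C[C@H]1C(C)(C)ON=C1[C@@]([OH:3])(OC)[N:6]1CCCC1` and `c1c[c:2]([n:9]cc1)[OH:1]`, the former H9 sits on O3 and the former H6 sits on O1. O3-H9 forms, H6-O1 forms, N6-H6 breaks and N9-H9 breaks.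

The forecaster reasoned that separated charges on adjacent centres would be very unfavourable in the gas phase. It expected the step to be strongly downhill, with neutralisation of the charges outweighing the cost of the tautomer change. It reasoned that the barrier would then come mainly from reorganising the contacts between the partners and moving the second proton. The forecaster expected O3 to pull H9 first, since it judged the alkoxide the strongest base present and the pyridone hydrogen fairly acidic. It expected H9 to sit closer to O3 than to N9 in the transition structure. The forecaster reasoned that negative charge developing on the pyridone would draw H6 from N6. It pictured H6 remaining mainly on N6, with a long contact to O1.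

Now the calculation. Both energies and geometries stem from OrbMol v2, a neural network potential. Numbers mean gas-phase electronic energy, counted from the minimum at the start of the path; at the reactant end the molecules form one complex. For this step the calculation finds a barrier that comes to 4.3 kcal/mol. The blind guess of 2.5 kcal/mol for the barrier came out 1.8 kcal/mol too low. Just one starting conformer and arrangement of the partners was followed.

Next, the bonds that break. The reactant has N6-H6 of length 1.04 Å at the reactant end and N9-H9 measuring 1.05 Å in the path's first minimum. The saddle point has N6-H6 at 1.10 Å in the transition structure and N9-H9 measuring 1.37 Å in the transition structure. The bond orders are Wiberg's, from GFN2-xTB. The same two bonds appear there with N6-H6 with a bond order of 0.70 at the saddle point and N9-H9 with a bond order of 0.34. In the pyridone ring the carbon-oxygen bond comes out as O1-C2 with a bond order of 1.40.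

Now the bonds that form. The saddle point carries O3-H9 with a bond order of 0.53 and H6-O1 with a bond order of 0.19. At O3 the computed structure has O3-H9 of length 1.14 Å in the transition structure. The forecast of 1.12 Å for O3-H9 came out 0.02 Å too short. The product side of that bond gives O3-H9 measuring 0.99 Å at the path's end.

Last, O1. The product holds H6-O1 measuring 1.01 Å at the path's product end. The saddle point has H6-O1 at 1.49 Å at the saddle. The guess of 1.48 Å for H6-O1 turned out 0.01 Å too short. The potential mimics ωB97M-V with def2-TZVPD. To match DFT on similar steps, the energy of the saddle point was lowered by three tenths of a kcal/mol. Zero-point energy is missing from the electronic energies, and a hydrogen moves in this step.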